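The difluoromethyl member: `C[C@@:9]1(C(F)F)[CH:8]=[CH:5][O:3]1>>C/[C:9](C(F)F)=[CH:8]/[CH:5]=[O:3]`

The fluoro member: `C[C@:9]1(F)[CH:8]=[CH:5][O:3]1>>C/[C:9](F)=[CH:8]/[CH:5]=[O:3]`

Each of the two reactions drawn here, read from left to right, is a four-electron ring opening of a 2H-oxete.

The single change between the two structures is one group on C9: the difluoromethyl member carries a difluoromethyl group there, and the fluoro member carries a fluorine atom. Each reactant is a four-membered ring of one oxygen and three carbons. In that ring O3 is bonded to C5 and C9, C5 and C8 are joined by a double bond, and C9 also bears a methyl group. In both reactions the O3-C9 bond breaks and the ring opens. O3-C5 rises to a double bond, C8-C9 rises to a double bond, and C5-C8 drops to a single bond. The changed group therefore sits directly on a reacting atom, C9, which loses its bond to O3. Each product is an open-chain unsaturated aldehyde: C5 is the aldehyde carbon, and C8 links it to C9, which keeps the methyl group and the changed group.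

Two barriers that lie 1.0 kcal/mol or less apart count as too close to call; the two barriers have one kind of zero: the reactant at its lowest located minimum; the energies at both levels rest on the geometries optimised at B3LYP-D3(BJ)/def2-SVP; the numbers compared are electronic energies in the gas phase. At B3LYP-D3(BJ)/def2-SVP the calculation gives 24.8 kcal/mol for the difluoromethyl member and 25.4 kcal/mol for the fluoro member: the two lie 0.6 kcal/mol apart, too close to call. The difluoromethyl member's barrier stands at 22.6 kcal/mol and the fluoro member's at 23.7 kcal/mol at B3LYP-D3(BJ)/def2-TZVP, a gap of 1.1 kcal/mol with the difluoromethyl member as the lower. Going from B3LYP-D3(BJ)/def2-SVP to B3LYP-D3(BJ)/def2-TZVP, the barrier of the difluoromethyl member moves by -2.2 kcal/mol, that of the fluoro member by -1.7 kcal/mol; with its sign, as the fluoro member's barrier less the difluoromethyl member's, the gap reads +0.6 kcal/mol and then +1.1 kcal/mol: a move of 0.5 kcal/mol. With 368 pairs of 264 reactions of this class counted, the median size of a barrier's move is 1.8 kcal/mol, that of a gap's move 0.3 kcal/mol; 0.6 kcal/mol or less holds for eight of ten gaps; where the gap is called at B3LYP-D3(BJ)/def2-SVP, in 296 pairs, the order holds at B3LYP-D3(BJ)/def2-TZVP in 291, turns in none and is too close to call in 5; the count holds this pair too. When a further pair of the class is taken up, the estimate of the gap at B3LYP-D3(BJ)/def2-TZVP is the gap at B3LYP-D3(BJ)/def2-SVP, to within 0.6 kcal/mol in eight cases of ten; a barrier by itself moves by 1.8 kcal/mol in the median, at least twice as far as a gap (0.3 kcal/mol); these numbers leave aside how near either level comes to the truth. Here the gap moves by 0.5 kcal/mol and so lies within the 0.6 kcal/mol that eight of ten keep; at B3LYP-D3(BJ)/def2-SVP the two are too close to call; at B3LYP-D3(BJ)/def2-TZVP the difluoromethyl member has the lower barrier.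

How often such an estimate holds was counted on some computed cases of the class; for further cases it may hold less often.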